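The forecaster's opening thought on seeing `CC(C)/[CH:7]=[S+:8]/[O-:2].c1ccc([C:3]#[CH:5])nc1>>CC(C)[C@H:7]1[S:8][O:2][C:3](c2ccccn2)=[CH:5]1` was of a five-membered ring closing across a triple bond. The step drawn here, read from left to right, is a 1,3-dipolar cycloaddition of a sulfine (a thiocarbonyl oxide) to an alkyne. Partner A is `CC(C)/[CH:7]=[S+:8]/[O-:2]`, which bears O2, C7 and S8, and partner B is `[CH:5]#[C:3]c1ccccn1`, which bears C3 and C5.

In partner A, S8 stands between C7 and O2, with a formal positive charge on S8 and a formal negative charge on O2, and C7 carries the isopropyl group. In partner B, C3 bears the pyridine ring and C5 bears a hydrogen at the end of the triple bond. Two new bonds must form, C7-C5 and O2-C3. C7-S8 drops to a single bond, C5-C3 drops to a double bond, and the ring that results holds C7, S8, O2, C3 and C5.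

The forecaster reasoned that the bond between the two soft carbon ends would be the more developed one at the saddle point. It argued that the oxygen end was harder and that its lone pair overlap would develop later, so O2-C3 should stay the longer of the two. The forecaster judged the alkyne a poorer partner than an alkene because its second pi system would remain orthogonal and unperturbed, and that feature should raise the barrier somewhat. The forecaster assumed that the isopropyl group would add a mild cost and little electronic change. The transition state was expected to be central in position, resembling neither the reactants nor the closed ring.

Now to the calculation: what follows is electronic energy at ωB97M-V/def2-TZVP on geometries from B3LYP-D3(BJ)/def2-SVP in the gas phase wherever nothing else is named, with each barrier counted from the complex of the two partners. The distances come next, one forming bond at a time. The optimised saddle point has C7-C5 at 2.08 Å at the transition state. The forecast of 2.20 Å for C7-C5 was 0.12 Å too long, which counts as a hit. On the oxygen side the same structure has O2-C3 at 2.46 Å. The forecast of 2.45 Å for O2-C3 was 0.01 Å too short, which counts as a hit. The closed ring, for comparison, has C7-C5 at 1.51 Å at the product end of the path and O2-C3 at 1.37 Å.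

Distances alone leave open how far each bond has come, and bond orders speak to that question. By bond order is meant the Wiberg bond order in the IAO basis, by charge the IAO charge, at B3LYP-D3(BJ)/def2-SVP. The computed saddle point carries a bond order of 0.41 for C7-C5 at the transition state and a bond order of 0.19 for O2-C3. The remaining bonds carry a bond order of 1.30 for C7-S8, a bond order of 2.45 for C5-C3 and a bond order of 1.19 for S8-O2. C7-C5 stands at 40% of its change in bond order, and O2-C3 stands at 18% of its change in bond order. On average the two forming bonds stand at 29% of their change in bond order. The blind forecast that the transition state would be central does not hold: the saddle point is early. Along the path the bonds change in one stage. Along the path C7-C5 changes before O2-C3.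

How is charge shared between the two molecules at that point? The computed structure places a net charge of -0.02 e on partner A at the transition state and a net charge of 0.02 e on partner B at the transition state. The frontier orbitals offer two pairings, with a gap of 5.2 eV from the HOMO of partner A to the LUMO of partner B at B3LYP-D3(BJ)/def2-SVP and a gap of 5.0 eV from the HOMO of partner B to the LUMO of partner A at B3LYP-D3(BJ)/def2-SVP.

With the geometry and the electrons described, the energies remain. For the whole step the calculation gives a -50.6 kcal/mol reaction energy in electronic energy between the minima at the two ends of the path at ωB97M-V/def2-TZVP//B3LYP-D3(BJ)/def2-SVP in the gas phase. The climb to the saddle point appears in the computed profile as a barrier in electronic energy above the complex of the two partners at ωB97M-V/def2-TZVP//B3LYP-D3(BJ)/def2-SVP in the gas phase that comes to 26.9 kcal/mol. The blind forecast of 21.0 kcal/mol for the barrier in electronic energy above the complex of the two partners at ωB97M-V/def2-TZVP//B3LYP-D3(BJ)/def2-SVP in the gas phase was 5.9 kcal/mol too low.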